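Start with the groups on and next to the reacting atoms, as drawn in `O=[C:8]=[CH:3]Cl.FC[CH:1]=[O:2]>>O=[C:8]1[C@@H:3](Cl)[C@@H:1](CF)[O:2]1`: a chlorine and a hydrogen sit on C3, and a fluoromethyl group and a hydrogen sit on C1. As drawn, from left to right, this step is a [2+2] cycloaddition of a ketene with a carbonyl compound to a beta-lactone.

What is each molecule? On the left stands the ketene, `O=[C:8]=[CH:3]Cl`. Its carbon C8 carries a terminal oxygen by one double bond and C3 by a second double bond, so C8 bears no hydrogen and no further group. Beside it stands the aldehyde, `FC[CH:1]=[O:2]`. C1 is double-bonded to O2, and the fluorine sits on the methylene carbon attached to C1, one atom away from the reacting carbon. O2 bears nothing beyond C1.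

Which atoms join? C3 bonds to C1, and C8 bonds to O2. So two bonds form, C3-C1 and C8-O2. What happens to the double bonds between these atoms? C3-C8 drops to a single bond, and C1-O2 drops to a single bond. Nothing breaks outright, and the double bond from C8 to its terminal oxygen stands on both sides of the arrow. No hydrogen passes from one atom to another, and the chlorine and the fluorine each stay on their own carbon.

What is new in the product, `O=[C:8]1[C@@H:3](Cl)[C@@H:1](CF)[O:2]1`? A four-membered ring of C8, C3, C1 and O2, in which C8 keeps its carbonyl oxygen, C3 bears the chlorine and C1 bears the fluoromethyl group, with C3 and C1 each drawn in a defined configuration.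

In this class two molecules meet at the saddle point; level, geometries and harmonic frequencies: B3LYP-D3(BJ)/def2-SVP, gas phase; both barriers count from the separated molecules. Zero-point energy is what a molecule's vibrations keep at absolute zero; a barrier takes in its change from starting point to saddle point. A correction of +1.9 kcal/mol leads from 13.9 kcal/mol in electronic energy to 15.8 kcal/mol with zero-point energy. 380 reactions of the class are counted: their median correction is +1.6 kcal/mol, and four of five run from +1.2 kcal/mol to +1.9 kcal/mol. A margin of 0.4 kcal/mol around the electronic barrier plus 1.6 kcal/mol took in at least four in five of these reactions: keep it for a further reaction. 13.9 kcal/mol plus 1.6 kcal/mol makes 15.5 kcal/mol; computed: 15.8 kcal/mol; the gap, 0.3 kcal/mol, lies inside the margin.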